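Let us put the step on the board before we say anything about it: `Fc1cccc(-c2ccc[n:2]c2)c1.C[C:9](=[O:6])[O:4][OH:7]>>Fc1cccc(-c2ccc[n+:2]([O-:7])c2)c1.C[C:9]([OH:6])=[O:4]`. N2 is the nitrogen of a six-membered ring, and both of its ring neighbours are carbons that carry hydrogen. The fluorophenyl group stands on the ring carbon right beyond one of those neighbours. In the other molecule, O7 carries H7 and is bonded to O4. O4 is bonded to C9, and C9 also bears O6 as a double bond and a methyl group.

Now we read across the arrow. N2-O7 forms and O7-O4 breaks. O7-H7 breaks and H7-O6 forms, so the hydrogen passes from O7 to O6. C9-O6 drops to a single bond, and O4-C9 rises to a double bond. As drawn, from left to right, this step is an oxidation of a pyridine at nitrogen to its N-oxide by a peracid.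

The calculation locates the saddle point and the minima on both sides at B3LYP-D3(BJ)/def2-SVP. Every other level here is a single point on those geometries. So what does a change of level do to the barrier of this step? In which direction does each level shift it, and by how much?

What follows is electronic energy at B3LYP-D3(BJ)/def2-SVP in the gas phase, with each barrier counted from the separated molecules, wherever nothing else is named. Three other levels stand on the board, and we take them by name, one basis set and one functional at a time.

To begin, set against B3LYP-D3(BJ)/def2-SVP, B3LYP/6-31G(d)//B3LYP-D3(BJ)/def2-SVP raises the barrier, counted from the separated molecules, by 2.7 kcal/mol; both barriers are in electronic energy in the gas phase. Next on the board, set against B3LYP-D3(BJ)/def2-SVP, B3LYP-D3(BJ)/6-31G(d)//B3LYP-D3(BJ)/def2-SVP moves the barrier, counted from the separated molecules, by 0.2 kcal/mol: the two values count as about the same; both barriers are in electronic energy in the gas phase. The third entry brings a different name: set against B3LYP-D3(BJ)/def2-SVP, ωB97M-V/def2-TZVP//B3LYP-D3(BJ)/def2-SVP raises the barrier, counted from the separated molecules, by 10.6 kcal/mol; both barriers are in electronic energy in the gas phase.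

With the shifts written down, we turn to the barriers themselves, in the same order of levels. Keeping the structures of the saddle point and of the minima on both sides as B3LYP-D3(BJ)/def2-SVP gave them, the barrier in electronic energy above the separated molecules in the gas phase is 12.5 kcal/mol at B3LYP-D3(BJ)/def2-SVP, 15.2 kcal/mol at B3LYP/6-31G(d), 12.3 kcal/mol at B3LYP-D3(BJ)/6-31G(d) and 23.1 kcal/mol at ωB97M-V/def2-TZVP.

Now the reaction energies, with the geometry's own level at the head of the column. For the whole step we write down a -25.5 kcal/mol reaction energy at B3LYP-D3(BJ)/def2-SVP in the gas phase, in electronic energy, between the separate, relaxed molecules of the two sides. Beside it stands a -22.0 kcal/mol reaction energy at B3LYP/6-31G(d)//B3LYP-D3(BJ)/def2-SVP in the gas phase, in electronic energy, between the separate, relaxed molecules of the two sides. Then comes a -22.4 kcal/mol reaction energy at B3LYP-D3(BJ)/6-31G(d)//B3LYP-D3(BJ)/def2-SVP in the gas phase, in electronic energy, between the separate, relaxed molecules of the two sides. The closing entry on the board is a -21.5 kcal/mol reaction energy at ωB97M-V/def2-TZVP//B3LYP-D3(BJ)/def2-SVP in the gas phase, in electronic energy, between the separate, relaxed molecules of the two sides.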